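Let us start with the bonds, and you can follow them on the labelled reaction `C1C[C:9](=[CH2:5])[C:4]1=[CH2:7].O=C(C(F)(F)F)[CH:8]=[CH2:1]>>O=C(C(F)(F)F)[C@H:8]1[CH2:5][C:9]2=[C:4](CC2)[CH2:7][CH2:1]1`. Two new bonds are needed: C7-C1 forms and C5-C8 forms. Neither partner has a bond that is cut outright. What happens to the double bonds? C7-C4 drops to a single bond, C9-C5 drops to a single bond, and C1-C8 drops to a single bond, while C4-C9 rises to a double bond.

Now look at who brings what. The diene is `[CH2:7]=[C:4]1CC[C:9]1=[CH2:5]`, a four-membered carbon ring that carries two methylene ends, C5 and C7, on the neighbouring ring atoms C9 and C4. Its partner is `[CH2:1]=[CH:8]C(=O)C(F)(F)F`, where the alkene C1-C8 has the trifluoroacetyl group on C8. The product is `O=C([C@@H:8]1[CH2:1][CH2:7][C:4]2=[C:9](CC2)[CH2:5]1)C(F)(F)F`, with a new ring of six carbons joined to the old small ring along C4-C9.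

What does the saddle point look like? The reacting atoms form a ring of six atoms there, the diene is s-cis, and the approach is exo. All structures, the saddle point and the minima on both sides of it, were optimised at B3LYP-D3(BJ)/def2-SVP, and every other level is a single point on those structures.

Here are the questions for you. How high is the barrier? How many values does it take when the level is changed? Which way does each change of level go, and by how much?

A convention comes before any value: energies are given in electronic energy at B3LYP-D3(BJ)/def2-SVP in the gas phase, unless something else is named, and a barrier is counted from the separated molecules.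

You get the shifts ahead of the barriers, one level after another. Take away the correction term and keep the basis set: set against B3LYP-D3(BJ)/def2-SVP, B3LYP/def2-SVP//B3LYP-D3(BJ)/def2-SVP raises the barrier, counted from the separated molecules, by 8.6 kcal/mol, both in electronic energy in the gas phase. What about the next level on the list? In the calculation, set against B3LYP-D3(BJ)/def2-SVP, M06-2X/def2-TZVP//B3LYP-D3(BJ)/def2-SVP raises the barrier, counted from the separated molecules, by 6.3 kcal/mol, both in electronic energy in the gas phase. For the remaining level, set against B3LYP-D3(BJ)/def2-SVP, ωB97M-V/def2-TZVP//B3LYP-D3(BJ)/def2-SVP raises the barrier, counted from the separated molecules, by 8.3 kcal/mol, both in electronic energy in the gas phase.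

Now the barriers themselves, in the same order. At the geometry's own level the computed result is a 5.3 kcal/mol barrier in electronic energy above the separated molecules at B3LYP-D3(BJ)/def2-SVP in the gas phase. Next you find a 13.9 kcal/mol barrier in electronic energy above the separated molecules at B3LYP/def2-SVP//B3LYP-D3(BJ)/def2-SVP in the gas phase. Then the calculation gives an 11.6 kcal/mol barrier in electronic energy above the separated molecules at M06-2X/def2-TZVP//B3LYP-D3(BJ)/def2-SVP in the gas phase. The list of barriers closes with a 13.5 kcal/mol barrier in electronic energy above the separated molecules at ωB97M-V/def2-TZVP//B3LYP-D3(BJ)/def2-SVP in the gas phase.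

And what is the energy balance between the two sides? The geometry's own level yields a reaction energy in electronic energy between the separate, relaxed molecules of the two sides at B3LYP-D3(BJ)/def2-SVP in the gas phase that comes to -43.8 kcal/mol. The second level has a reaction energy in electronic energy between the separate, relaxed molecules of the two sides at B3LYP/def2-SVP//B3LYP-D3(BJ)/def2-SVP in the gas phase that comes to -36.9 kcal/mol. From the third level comes a reaction energy in electronic energy between the separate, relaxed molecules of the two sides at M06-2X/def2-TZVP//B3LYP-D3(BJ)/def2-SVP in the gas phase that comes to -44.0 kcal/mol. The fourth level returns a reaction energy in electronic energy between the separate, relaxed molecules of the two sides at ωB97M-V/def2-TZVP//B3LYP-D3(BJ)/def2-SVP in the gas phase that comes to -45.2 kcal/mol.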